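Question: for the ring opening `[H]/N=C(\C)[C:3]12O[CH:4]1[CH:6]=[CH:1]2>>[H]/N=C(\C)[c:3]1o[cH:4][cH:6][cH:1]1`, how high is the barrier at the level of the geometry, and what does each further level give for the same saddle point?

Answer. Read the reactant `[H]/N=C(\C)[C:3]12O[CH:4]1[CH:6]=[CH:1]2` from its drawing. C3 is a carbon without hydrogen. It carries the imine carbon, which in turn bears a methyl group and the nitrogen with its hydrogen. C3 is also bonded to the ring oxygen, to C4 and to C1. C4 is bonded to the same oxygen, to C3 and to C6, and it carries one hydrogen. C3, C4 and the oxygen thus make a three-membered ring. C3, C4, C6 and C1 make a four-membered ring, with a double bond drawn between C1 and C6. The bond C3-C4 belongs to both rings.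

In the product `[H]/N=C(\C)[c:3]1o[cH:4][cH:6][cH:1]1` the oxygen still links C3 and C4, and the imine group still stands on C3. One ring of five atoms is left: C3, the oxygen, C4, C6 and C1. The bond shared by the two small rings, C3-C4, breaks. No bond forms. The imine side chain is drawn the same on both sides of the arrow.

The saddle point and the minima on both sides of it were optimised at B3LYP-D3(BJ)/def2-SVP; every other level is a single point on those structures. Two things are open. How high is the barrier for this one bond breaking? How does the number differ when another level is set on the same structures?

On the convention, energies are given in electronic energy at B3LYP-D3(BJ)/def2-SVP in the gas phase, unless something else is named, and a barrier is counted from the minimum at the reactant end of the path. For the climb to the saddle point the calculation finds a barrier in electronic energy above the minimum at the reactant end of the path at B3LYP-D3(BJ)/def2-SVP in the gas phase that comes to 36.3 kcal/mol. Between the two end points lies a reaction energy in electronic energy between the minima at the two ends of the path at B3LYP-D3(BJ)/def2-SVP in the gas phase that comes to -75.2 kcal/mol.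

Now the other levels, beginning with the one that keeps the basis set of the geometry. Here the single points yield a barrier in electronic energy above the minimum at the reactant end of the path at B3LYP/def2-SVP//B3LYP-D3(BJ)/def2-SVP in the gas phase that comes to 36.2 kcal/mol. Set against the geometry's own level, in electronic energy in the gas phase, the change from B3LYP-D3(BJ)/def2-SVP to B3LYP/def2-SVP//B3LYP-D3(BJ)/def2-SVP moves the barrier, counted from the minimum at the reactant end of the path, by 0.1 kcal/mol, which counts as about the same. The reaction energy comes out as a reaction energy in electronic energy between the minima at the two ends of the path at B3LYP/def2-SVP//B3LYP-D3(BJ)/def2-SVP in the gas phase that comes to -75.1 kcal/mol.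

Next come the two levels with the other basis set. The first of them has a barrier in electronic energy above the minimum at the reactant end of the path at M06-2X/def2-TZVP//B3LYP-D3(BJ)/def2-SVP in the gas phase that comes to 39.9 kcal/mol. As for the shift, in electronic energy in the gas phase, the change from B3LYP-D3(BJ)/def2-SVP to M06-2X/def2-TZVP//B3LYP-D3(BJ)/def2-SVP raises the barrier, counted from the minimum at the reactant end of the path, by 3.7 kcal/mol. Beside it stands a reaction energy in electronic energy between the minima at the two ends of the path at M06-2X/def2-TZVP//B3LYP-D3(BJ)/def2-SVP in the gas phase that comes to -69.6 kcal/mol.

The second of them has a barrier in electronic energy above the minimum at the reactant end of the path at ωB97M-V/def2-TZVP//B3LYP-D3(BJ)/def2-SVP in the gas phase that comes to 39.6 kcal/mol, along with a reaction energy in electronic energy between the minima at the two ends of the path at ωB97M-V/def2-TZVP//B3LYP-D3(BJ)/def2-SVP in the gas phase that comes to -68.7 kcal/mol. Against the level of the geometry, in electronic energy in the gas phase, the change from B3LYP-D3(BJ)/def2-SVP to ωB97M-V/def2-TZVP//B3LYP-D3(BJ)/def2-SVP raises the barrier, counted from the minimum at the reactant end of the path, by 3.4 kcal/mol.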